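`N#Cc1cccc([C@H:2]2[CH:5]=[CH:1][CH2:4][C:9](=O)[O:3]2)c1`

A phenyl ring that bears a cyano group sits on C2, and C2 is also bonded to the ring oxygen O3 and to the alkene carbon C5. The other alkene carbon, C1, is joined to the methylene carbon C4. C4 stands next to the carbonyl carbon C9, which closes the ring through O3. The reactant `N#Cc1cccc([C@H:2]2[CH:5]=[CH:1][CH2:4][C:9](=O)[O:3]2)c1` therefore holds a six-membered ring with an ester group in it.

What has to happen to reach the diene `[CH2:4]=[CH:1]/[CH:5]=[CH:2]\c1cccc(C#N)c1` and carbon dioxide, `O=[C:9]=[O:3]`? C2-O3 breaks and C4-C9 breaks. C4-C1 rises to a double bond, C5-C2 rises to a double bond and O3-C9 rises to a double bond. C1-C5 drops to a single bond.

Which of the two breaking bonds should go first? One would expect C2-O3 to stretch earlier, since breaking it should free a benzylic center stabilized by the aryl ring and by the allyl system through C5 and C1. The forecaster reasoned that the cyano group would reduce the tendency toward positive charge at C2, but that this stabilization would remain. The forecaster thought that C4-C9 would be cleaved more reluctantly. It reasoned that this bond would catch up only when C9 could become linear in carbon dioxide.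

What shape should the path have, and how high should it climb? The forecaster concluded that both cleavages would belong to a single event with one saddle point, so the path should run in one stage. The forecaster argued that two sigma bonds would have to weaken before the new pi bonds could pay back. It judged that the driving force would make the transition state neither very early nor very late.

Now the path itself, as the calculation follows it. Throughout, energies are given in electronic energy at B3LYP-D3(BJ)/def2-SVP in the gas phase, unless something else is named, and a barrier is counted from the minimum at the reactant end of the path. Here the bond orders are of Wiberg's kind, in the IAO basis.

The two bonds that break are the ones to watch on the climb. 25% into the stretch of the path in which the bonds change, the electronic energy at B3LYP-D3(BJ)/def2-SVP in the gas phase stands at 25.7 kcal/mol above the minimum at the reactant end of the path; C4-C9 is 1.55 Å long (bond order 0.91), C2-O3 is 1.91 Å long (0.63).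

Does the path pass one saddle point or several? The blind forecast that the path would run in one stage holds: the path runs in one stage.

Where does that saddle point stand? The transition state lies at 56% of the stretch of the path in which the bonds change. The blind forecast that the transition state would be central holds: judged by how far the bond changes have come, the transition state is central.

How high is it? The calculation arrives at a barrier of 38.3 kcal/mol in electronic energy above the minimum at the reactant end of the path at B3LYP-D3(BJ)/def2-SVP in the gas phase. Right beside it stands a barrier of 46.0 kcal/mol in electronic energy above the minimum at the reactant end of the path at ωB97M-V/def2-TZVP//B3LYP-D3(BJ)/def2-SVP in the gas phase. As for the height, the blind forecast of 33.0 kcal/mol for the barrier in electronic energy above the minimum at the reactant end of the path at B3LYP-D3(BJ)/def2-SVP in the gas phase was 5.3 kcal/mol too low.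

Do the two breaking bonds change at once or in turn? C2-O3 is half changed at 41% of the stretch of the path in which the bonds change, and C4-C9 is half changed at 63% of that stretch. On the sequence: the blind forecast that C2-O3 would change before C4-C9 along the path holds: along the path C4-C9 lags behind C2-O3.

What remains of the two bonds near the product end of the path? 98% into the stretch of the path in which the bonds change, the electronic energy at B3LYP-D3(BJ)/def2-SVP in the gas phase stands at 17.8 kcal/mol above the minimum at the reactant end of the path; C4-C9 is 2.34 Å long (bond order 0.09), C2-O3 is 2.49 Å long (0.02).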